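`C[C:9](C)=[NH:5].CC(C)[CH:3]([OH:1])[CH3:8]`

Which bonds have to be made and broken between C9, N5, C3, C8, O1 and H1 in `C[C:9](C)=[NH:5].CC(C)[CH:3]([OH:1])[CH3:8]>>CC(C)[CH:3]=[O:1].C[C:9](C)([NH2:5])[CH3:8]`? What changes in this step is this: a carbon-carbon bond forms, a hydrogen-nitrogen bond forms, a carbon-carbon bond breaks, a hydrogen-oxygen bond breaks, a carbon-oxygen single bond becomes a double bond and a carbon-nitrogen double bond becomes a single bond; the class of this step holds steps that start from two molecules, taken from a public data set and computed anew, that share one pattern of such changes with it. Membership goes by the changing bonds and by which of them share an atom, not by what else the molecules bear; the largest member has 10 non-hydrogen atoms.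

Start on the left with the imine of acetone. C9 carries two methyl groups and a double bond to N5, and N5 carries one hydrogen of its own. What is its partner? It is a secondary alcohol. There C3 carries one hydrogen, an isopropyl group, the methyl carbon C8 and the oxygen O1, and O1 carries H1. Where do the reacting atoms come from? Four of them belong to the alcohol, in the chain C8, C3, O1, H1; the other two, C9 and N5, belong to the imine. Now pair them up. C9-C8 forms, and C8-C3 breaks in the same step. What happens to H1? H1-O1 breaks, and N5-H1 forms. That leaves two bonds that change their order: C3-O1 rises to a double bond, and C9-N5 drops to a single bond. How are the six atoms linked at the saddle point? The reacting atoms form a ring of six atoms there, running C9, C8, C3, O1, H1, N5 and back to C9. What do you get on the right? You get two new neutral molecules: isobutyraldehyde, in which C3 now bears a hydrogen, the isopropyl group and a double bond to O1, and tert-butylamine, in which C9 now bears three methyl groups and N5, and N5 bears two hydrogens.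

Measured from the separated molecules, the two barriers share one level, B3LYP-D3(BJ)/def2-SVP, which also gave geometries and harmonic frequencies; each gas counts as ideal, 1 atm, 298.15 K; in this class two molecules meet at the saddle point. To reach a free energy of activation the electronic barrier is corrected for zero-point energy, for thermal enthalpy and, through minus the temperature times its change, for entropy. +11.9 kcal/mol: that is the correction of this step, whose barrier is 53.2 kcal/mol in electronic energy and 65.1 kcal/mol in free energy. The entropy term alone comes to +13.2 kcal/mol: at the saddle point two molecules move as one unit, and free motion has turned into vibration. Over 129 counted steps of the class: a median correction of +11.1 kcal/mol, +9.9 kcal/mol to +12.4 kcal/mol for four in five; this step's correction lies inside that range. With 11.1 kcal/mol added, the electronic barrier met the barrier in free energy within 1.3 kcal/mol in at least four of five counted steps; the same serves for a further step of the class. Tried on this step: 53.2 kcal/mol and 11.1 kcal/mol add up to 64.3 kcal/mol; the calculation gives 65.1 kcal/mol: 0.8 kcal/mol off, inside the margin.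

How often such an estimate holds was counted on some computed cases of the class; for further cases it may hold less often.

On the same geometries the more reliable ωB97M-V/def2-TZVP gives this step an electronic barrier of 63.8 kcal/mol.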